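A: On seeing `O=[S@@:8]1[CH2:6][C:5](F)=[CH:4][CH2:2][O:1]1`, the forecaster thought of a ring that could come apart into two stable pieces. The six-membered ring holds S8 and O1 side by side, with C6 on sulfur and C2 on oxygen.

B: And the products are `O=S=O` and `C=CC(=C)F`. Which bonds have to go?

A: C6-S8 breaks and C2-O1 breaks. In the drawn structures C6-C5 rises to a double bond, C4-C2 rises to a double bond, S8-O1 rises to a double bond, and C5-C4 drops to a single bond. The fluorine stands on C5.

B: How did the forecaster get from there to a barrier?

A: The forecaster reasoned that the fluorine lone pair could donate toward positive character on C5, and it reasoned that this should ease the cleavage relative to the ring that has no fluorine. The forecaster argued that losses of sulfur dioxide from rings of this kind should go on gentle warming. From that the barrier was guessed.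

B: And the lengths of the two breaking bonds?

A: The forecaster judged the bond from carbon to sulfur to be the weaker one, so it expected that bond to be the more stretched in absolute terms. It reasoned that oxygen should be the better leaving group, so that the bond from carbon to oxygen would give up a comparable share of its bonding.

B: Where along the path would the saddle point lie?

A: The forecaster assumed that the energies of the two ends would differ only slightly, so it expected a transition state roughly midway.

B: Then to the geometry. What does the ring look like before anything moves?

A: The optimised structure has a C6-S8 distance of 1.86 Å at the reactant end of the path and a C2-O1 distance of 1.43 Å.

B: Take sulfur's bond at the saddle point.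

A: There the calculation finds a C6-S8 distance of 2.26 Å at the transition state. The forecast of 2.35 Å for C6-S8 is 0.09 Å longer than the calculated value and counts as a hit.

B: And the bond at oxygen?

A: The same structure shows a C2-O1 distance of 1.96 Å. On this distance, the forecast of 2.05 Å for C2-O1 is 0.09 Å longer than the calculated value and counts as a hit. C6-S8 is the longer bond, but C2-O1 has lengthened more, so in that sense the guess that C6-S8 would be the more stretched does not hold.

B: Lengths of unlike bonds are awkward to set side by side. What do the bond orders say?

A: A word on definitions: the charges are IAO charges and the bond orders are of Wiberg's kind, in the IAO basis, at B3LYP-D3(BJ)/def2-SVP. On that scale, the bond order of C6-S8 at the transition state, 0.42, and that of C2-O1, 0.41, are about the same.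

B: How much of each bond's change is done?

A: C6-S8 has made 53% of its change in bond order at the transition state, and C2-O1 has made 58% of its change in bond order. The carbon skeleton has a bond order of 1.32 for C6-C5, a bond order of 1.43 for C4-C2 and a bond order of 1.40 for C5-C4.

B: Does the path pause anywhere?

A: The path has a single stage, and the calculation assigns a synchronicity of 0.95 at the transition state.

B: What of the place of the saddle point?

A: The two breaking bonds have made 56% of their change in bond order on average at the transition state. As to position, the blind forecast that the transition state would be central holds: the saddle point is central.

B: Now the energies. On which footing?

A: The convention is this: unless something else is named, an energy here is an electronic energy at ωB97M-V/def2-TZVP on geometries from B3LYP-D3(BJ)/def2-SVP in the gas phase, and a barrier is counted from the minimum at the reactant end of the path. Between the two ends the computed path has a 5.8 kcal/mol reaction energy in electronic energy between the minima at the two ends of the path at ωB97M-V/def2-TZVP//B3LYP-D3(BJ)/def2-SVP in the gas phase.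

B: And the climb itself?

A: It comes out as a 23.5 kcal/mol barrier in electronic energy above the minimum at the reactant end of the path at ωB97M-V/def2-TZVP//B3LYP-D3(BJ)/def2-SVP in the gas phase. The blind forecast of 24.0 kcal/mol for the barrier in electronic energy above the minimum at the reactant end of the path at ωB97M-V/def2-TZVP//B3LYP-D3(BJ)/def2-SVP in the gas phase lies 0.5 kcal/mol over the calculated value and counts as a hit.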